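Take `Cl[C:1]1=[CH:9][CH:4]=[CH:7]CC1.O=C(C(F)(F)F)[CH:6]=[CH2:5]>>O=C(C(F)(F)F)[C@@H:6]1[C@:1]2(Cl)CC[C@@H:7]([CH:4]=[CH:9]2)[CH2:5]1`: the bonds to make are C1-C6 and C7-C5. C1 carries the chlorine and C6 carries the trifluoroacetyl group. No bond has to break outright, yet the drawing moves the double bonds around: C6-C5 drops to a single bond, C1-C9 and C4-C7 drop to single bonds, and C9-C4 rises to a double bond. The step drawn here, read from left to right, is a Diels-Alder reaction. The transition state on this path is exo, and its reacting atoms form a ring of six atoms.

For a chemist planning this reaction, the plain question is how high the barrier is. Which number deserves that name? What changes when vibrations and heat enter the count, and what changes when the count starts from another point?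

Start with the bare number. Unless something else is named, an energy here is an electronic energy at ωB97M-V/def2-TZVP on geometries from B3LYP-D3(BJ)/def2-SVP in the gas phase and a barrier is counted from the separated molecules. For this step the calculation gives a barrier that comes to 15.5 kcal/mol above the separated molecules, in electronic energy at ωB97M-V/def2-TZVP//B3LYP-D3(BJ)/def2-SVP in the gas phase. Next comes a barrier that comes to 17.3 kcal/mol above the separated molecules, in electronic energy with zero-point energy at ωB97M-V/def2-TZVP//B3LYP-D3(BJ)/def2-SVP in the gas phase.

The enthalpy of activation is the heat needed to take the starting molecules to the transition state at constant pressure. This step shows a barrier that comes to 16.6 kcal/mol above the separated molecules, in enthalpy at ωB97M-V/def2-TZVP//B3LYP-D3(BJ)/def2-SVP in the gas phase.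

Free energy is the next stop, and here the step stands at a barrier that comes to 31.4 kcal/mol above the separated molecules, in free energy (harmonic, 1 atm) at ωB97M-V/def2-TZVP//B3LYP-D3(BJ)/def2-SVP in the gas phase. Going from electronic energy to free energy (harmonic, 1 atm) at B3LYP-D3(BJ)/def2-SVP in the gas phase raises the barrier, counted from the separated molecules, by 15.9 kcal/mol. The treatment of the low modes is another choice, and with it the step has a barrier that comes to 32.0 kcal/mol above the separated molecules, in free energy (low modes after Grimme, 1 atm) at ωB97M-V/def2-TZVP//B3LYP-D3(BJ)/def2-SVP in the gas phase. The standard state comes last, with a barrier that comes to 29.5 kcal/mol above the separated molecules, in free energy (harmonic, 1 M) at ωB97M-V/def2-TZVP//B3LYP-D3(BJ)/def2-SVP in the gas phase. The low-mode treatment on that same standard state gives a barrier that comes to 30.1 kcal/mol above the separated molecules, in free energy (low modes after Grimme, 1 M) at ωB97M-V/def2-TZVP//B3LYP-D3(BJ)/def2-SVP in the gas phase.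

So far every count began at the separated molecules. The two partners can also be counted from the complex they form, the minimum at the reactant end of the path. How far apart do these two zeros lie? Counted from the complex of the two partners the barrier in electronic energy at B3LYP-D3(BJ)/def2-SVP in the gas phase is 7.9 kcal/mol higher than counted from the separated molecules. Keep basis-set superposition in mind: with a double-zeta basis, partners that sit close use each other's basis functions, so the complex and the saddle point both come out a few kcal/mol too low relative to the separated molecules. Now the figures for the complex itself.

Counted from there, the step has a barrier that comes to 20.6 kcal/mol above the complex of the two partners, in electronic energy at ωB97M-V/def2-TZVP//B3LYP-D3(BJ)/def2-SVP in the gas phase. The same saddle point stands at a barrier that comes to 25.0 kcal/mol above the complex of the two partners, in free energy (harmonic, 1 atm) at ωB97M-V/def2-TZVP//B3LYP-D3(BJ)/def2-SVP in the gas phase.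

Where does the step lead? The step has a reaction energy of -31.9 kcal/mol between the minima at the two ends of the path, in electronic energy at ωB97M-V/def2-TZVP//B3LYP-D3(BJ)/def2-SVP in the gas phase. The same path shows a reaction energy of -27.2 kcal/mol between the minima at the two ends of the path, in electronic energy at B3LYP-D3(BJ)/def2-SVP in the gas phase.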